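The question is which bonds change in the step `C[C@H:8]1[C:9](=O)[NH:7][C@@H:5]1O>>[H]/[N:7]=[CH:5]/O.C[CH:8]=[C:9]=O` and what barrier the calculation gives for it. C5-C8 and N7-C9 have to break, C8-C9 rises to a double bond, C5-N7 rises to a double bond, and no bond forms between atoms that stand apart in the reactant. The steps of its class are taken from two public data sets and computed anew: those in which the same pattern of bonds between the same elements forms, breaks and changes in order.

The reactant, `C[C@H:8]1[C:9](=O)[NH:7][C@@H:5]1O`, is a lactam with a single four-membered ring. Going round that ring, the atoms are C5, N7, C9 and C8. C5 carries a hydroxyl group and one hydrogen, and it is a stereocentre as drawn. N7 carries one hydrogen and stands between C5 and C9. C9 is the carbonyl carbon of the amide. C8 carries a methyl group and one hydrogen, and it is the second stereocentre as drawn. Every ring atom is a reacting atom, and every ring bond is a bond that changes. The two bonds that break share no atom: they lie opposite each other in the ring. The ring therefore opens at two places, and one molecule becomes two. At the saddle point the ring of the reacting atoms has four atoms: C5, N7, C9 and C8. The products are `[H]/[N:7]=[CH:5]/O`, an imidic acid with its new double bond between C5 and N7, and `C[CH:8]=[C:9]=O`, methylketene, with its new double bond between C8 and C9. C5 now bears a hydrogen and the hydroxyl group, N7 its hydrogen, C8 its hydrogen and the methyl group, and C9 is left with the oxygen. Neither C5 nor C8 remains a stereocentre.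

Both barriers are electronic energies in the gas phase, counted from the minimum at the reactant end of the path, on geometries from B3LYP-D3(BJ)/def2-SVP. This step's barrier is 57.4 kcal/mol at M06-2X/def2-TZVP and 58.5 kcal/mol at ωB97M-V/def2-TZVP: it moves by +1.1 kcal/mol. The 85 steps of its class computed alike show +0.6 kcal/mol in the median for that change, eight of ten between -0.3 kcal/mol and +1.7 kcal/mol: this step lies inside that span. For a next step of this class computed alike: add the class's median to the barrier at M06-2X/def2-TZVP and allow for 1.1 kcal/mol: in eight of ten or more of these steps the sum lay that near the barrier at ωB97M-V/def2-TZVP. For this step the sum is 58.0 kcal/mol and the barrier at ωB97M-V/def2-TZVP 58.5 kcal/mol: 0.5 kcal/mol apart, within the allowance; without the median added the miss is 1.1 kcal/mol; this step is one of the 85 steps counted.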